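`CCO[C@H:3]1[O:5][O:4][O:8][C@@H:7]1C`

Two bonds have to break, C3-C7 and O4-O8, and none has to be made: `CCO[C@H:3]1[O:5][O:4][O:8][C@@H:7]1C>>C[CH:7]=[O:8].CCO/[CH:3]=[O+:5]/[O-:4]`. As drawn, from left to right, this step is a cycloreversion of a primary ozonide to a carbonyl oxide and a carbonyl compound. What are you looking at on the left? You have a five-membered ring of C3, O5, O4, O8 and C7, with its three oxygens in an unbroken row. C3 carries a hydrogen and an ethoxy group; C7 carries a hydrogen and a methyl group. What comes away when the ring opens? C7 departs with O8, and O8-C7 rises to a double bond, which gives neutral acetaldehyde. And the other fragment? It holds C3 with its ethoxy group, then O5, then O4 as the terminal atom. C3-O5 rises to a double bond, and you draw a formal positive charge on O5 and a formal negative charge on O4. The barriers told here are electronic energies, all at B3LYP-D3(BJ)/def2-SVP; each barrier stands above the reactant at its lowest located minimum; every structure stays as optimised in the gas phase; a solvent model changes the energy alone. For this step the calculation gives a barrier of 18.4 kcal/mol in the gas phase and of 15.4 kcal/mol in a conductor-like polarizable continuum model of acetonitrile, a shift of -3.0 kcal/mol with the change of medium. In the class as counted, 32 steps, the barrier shifts by a median of -3.1 kcal/mol, in eight of ten steps by -3.6 kcal/mol to -2.4 kcal/mol; this step, itself counted, lies within that span. With a further step of the class in view, its barrier in the gas phase less 3.1 kcal/mol stands for the one in the conductor-like model of acetonitrile; the margin on that is 0.7 kcal/mol, the farthest that the span runs from its median; no error of a continuum model is in that margin, only the spread of the shift. With this step's own numbers the rule reads 18.4 kcal/mol less 3.1 kcal/mol, or 15.3 kcal/mol, while the conductor-like model of acetonitrile gives 15.4 kcal/mol, a distance of 0.1 kcal/mol, inside the margin; had nothing been taken off, 3.0 kcal/mol would lie between the two.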